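`CO/[CH:5]=[CH:8]/[CH:1]=[CH2:9].N#C/[CH:3]=[CH:7]/Cl>>CO[C@@H:5]1[CH:8]=[CH:1][CH2:9][C@H:7](Cl)[C@H:3]1C#N`

`C/[CH:5]=[CH:8]/[CH:1]=[CH2:9].N#C/[CH:3]=[CH:7]/Cl>>C[C@H:5]1[CH:8]=[CH:1][CH2:9][C@@H:7](Cl)[C@@H:3]1C#N`

Each of the two reactions drawn here, read from left to right, is a Diels-Alder reaction.

Same in both: the dienophile, a two-carbon alkene whose double bond is C7-C3, with a cyano group on C3 and a chlorine on C7. Same too: the carbon skeleton of the diene, a four-carbon chain running C5, C8, C1, C9, with double bonds at C8-C5 and C9-C1 and a methylene end at C9. Two bonds form in each reaction, C9-C7 and C5-C3, and no bond breaks as drawn. In the same step C1-C8 rises to a double bond, while C9-C1, C8-C5 and C7-C3 each drop to a single bond. The one change is the group on C5: a methoxy group, joined through its oxygen, in the methoxy member, and a methyl group in the methyl member. C5 is an end of the diene and gains the new bond to C3, so the group sits on a reacting atom. Each product is a cyclohexene, a six-membered ring of C5, C8, C1, C9, C7 and C3 with its double bond at C1-C8. In that ring C5 carries the varied group, C3 the cyano group and C7 the chlorine; these three carbons are the stereocentres as drawn.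

Both levels use one set of geometries, optimised at B3LYP-D3(BJ)/def2-SVP; a gap is called only where it is larger than 1.0 kcal/mol; the zero of both barriers is the separated molecules; all barriers here are electronic energies in the gas phase. The barriers at B3LYP-D3(BJ)/def2-SVP are 10.7 kcal/mol for the methoxy member and 12.6 kcal/mol for the methyl member; between the two lies a gap of 1.9 kcal/mol, the methoxy member being the lower. For the methoxy member the barrier at ωB97M-V/def2-TZVP is 17.7 kcal/mol, for the methyl member it is 18.7 kcal/mol, a gap of 1.0 kcal/mol: too close to call. The barriers move by +7.0 kcal/mol for the methoxy member and by +6.1 kcal/mol for the methyl member between B3LYP-D3(BJ)/def2-SVP and ωB97M-V/def2-TZVP; with its sign, as the methyl member's barrier less the methoxy member's, the gap reads +1.9 kcal/mol and then +1.0 kcal/mol: a move of 0.9 kcal/mol. Across 3,504 counted pairs of 3,747 reactions in this class, a gap moves by 0.4 kcal/mol in the median where a barrier moves by 6.8 kcal/mol (sizes alone), and by 0.8 kcal/mol or less in eight pairs of ten; of the 2,050 pairs whose gap is called at B3LYP-D3(BJ)/def2-SVP, the order at ωB97M-V/def2-TZVP is the same in 1,708, the reverse in 3 and too close to call in 339; this pair is one of those counted. With a further pair of the class in view, take the gap at B3LYP-D3(BJ)/def2-SVP as the estimate of the gap at ωB97M-V/def2-TZVP, usually to within 0.8 kcal/mol; the barriers themselves move at least twice as far: 6.8 kcal/mol in the median against 0.4 kcal/mol; none of these numbers says how accurate either level is. With 0.9 kcal/mol, the move of this pair's gap lies beyond the allowance of 0.8 kcal/mol; the pair's order, called at B3LYP-D3(BJ)/def2-SVP, comes too close to call at ωB97M-V/def2-TZVP.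

How often such an estimate holds was counted on some computed cases of the class; for further cases it may hold less often.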